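Let us begin with the ring of atoms in which the bonds change, six of them at the saddle point. You find them in this step: `C[CH:5]=[CH2:7].O[C:9]1([OH:1])N[CH2:3]1>>C[CH:5]([CH3:7])[CH2:3]N[C:9](O)=[O:1]`. A carbon-carbon bond forms, a carbon-hydrogen bond forms, a carbon-carbon bond breaks, a hydrogen-oxygen bond breaks, a carbon-oxygen single bond becomes a double bond and a carbon-carbon double bond becomes a single bond: this step and the other members of its class, steps that start from two molecules, taken from a public data set and computed anew, share this pattern of bonds. For the class it counts which bonds change and which of them share an atom, nothing else in the molecules; no member has more than 10 non-hydrogen atoms.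

Which six atoms make up that ring? They are C5, C7, H1, O1, C9 and C3. And what are the two molecules? One is propene, `[CH2:7]=[CH:5]C`: C5 carries the methyl group and one hydrogen, and C7 is the methylene end of the double bond. Its partner, `O[C:9]1([OH:1])[CH2:3]N1`, is an aziridine with two hydroxyl groups on C9. That three-membered ring consists of C9, C3 and a nitrogen bearing a hydrogen, and C3 is a methylene carbon. One hydroxyl group is O1 with H1, and C9 also carries a second hydroxyl group.

What happens at these atoms? O1-H1 breaks and C7-H1 forms, which puts H1 on the methylene end of propene. C3-C9 breaks, and the three-membered ring is open. C5-C3 forms, joining the alkene carbon to the methylene carbon of the former ring. C9-O1 rises to a double bond, and C5-C7 drops to a single bond. What is new in the product, `C[CH:5]([CH3:7])[CH2:3]N[C:9](=[O:1])O`? C7 is now a methyl group, C5 bears two methyl groups, one hydrogen and C3, and C9 is the carbon of a carbamic acid, with O1 as its carbonyl oxygen.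

The two barriers are taken from the separated molecules; one level serves throughout, B3LYP-D3(BJ)/def2-SVP, for geometries and harmonic frequencies too; free energies are for ideal gases at 1 atm each, 298.15 K; in this class two molecules meet at the saddle point. A free energy of activation holds more than the electronic barrier: the changes in zero-point energy and thermal enthalpy, and the entropy change times minus the temperature. In electronic energy the barrier is 31.0 kcal/mol, in free energy 41.7 kcal/mol: this step's correction comes to +10.7 kcal/mol. At the saddle point the two partners travel and tumble as one body; the free motion that is lost shows in the entropy term, +12.9 kcal/mol by itself. 67 of this class's steps give a median correction of +9.3 kcal/mol; their middle four fifths span +7.6 kcal/mol to +10.8 kcal/mol; the step told here lies inside that range. With only the electronic barrier of a further step in hand: add 9.3 kcal/mol, keep 1.7 kcal/mol as margin; at least four of five counted steps lay inside. This step's own sum, 40.3 kcal/mol, misses the computed 41.7 kcal/mol by 1.4 kcal/mol: inside the margin. This step's electronic barrier is better taken from ωB97M-V/def2-TZVP, which on the same geometries gives 41.7 kcal/mol.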